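At the reactant end of the path, the atoms stand as on the left of `CC(C)C/[CH:9]=[CH:2]/[C:7](C)=[N+:3]=[N-:1]>>CC(C)C[C@H:9]1[CH:2]=[C:7](C)[N:3]=[N:1]1`. The step drawn here, read from left to right, is a 1,5-electrocyclisation of a vinyldiazo compound to a 3H-pyrazole.

On the left, an open chain runs C9, C2, C7, N3, N1. C9 carries an isobutyl group and a hydrogen, C2 carries a hydrogen, and C7 carries a methyl group. C9 and C2 are joined by a double bond, C2 and C7 by a single bond, C7 and N3 by a double bond, and N3 and N1 by a double bond. N3 bears a formal positive charge, and N1, at the end of the chain, bears a formal negative charge. On the right, both formal charges are gone. The product is drawn with a five-membered ring. Its ring atoms are C9, C2, C7, N3 and N1, and its one stereocentre is C9, which is bonded to N1, C2, the isobutyl group and a hydrogen. C7 keeps its methyl group and C2 keeps its hydrogen. No hydrogen moves between atoms, and the two drawn species are isomers.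

One bond forms, C9-N1, and none breaks. The two ends of the chain are joined, so the chain closes on itself. In the drawing, C9-C2 drops to a single bond, C2-C7 rises to a double bond, and C7-N3 drops to a single bond. N3-N1 is drawn double on both sides. The bond to watch along the path is C9-N1.

Here the level is B3LYP-D3(BJ)/def2-SVP in the gas phase, energies are told in electronic energy and a barrier is measured from the minimum at the reactant end of the path, save where something else is named. By bond order is meant the Wiberg bond order in the IAO basis.

How far apart do C9 and N1 stand near the start of the stretch in which the bonds change? 4% of the way along the stretch of the path in which the bonds change, the electronic energy at B3LYP-D3(BJ)/def2-SVP in the gas phase lies 16.1 kcal/mol above the minimum at the reactant end of the path; C9-N1 measures 2.61 Å (bond order 0.14).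

Where does the transition state lie? The transition state lies at 40% of the stretch of the path in which the bonds change.

How high does it stand? The calculation gives a 23.3 kcal/mol barrier at B3LYP-D3(BJ)/def2-SVP in the gas phase, in electronic energy, above the minimum at the reactant end of the path. Beside it stands a 23.5 kcal/mol barrier at ωB97M-V/def2-TZVP//B3LYP-D3(BJ)/def2-SVP in the gas phase, in electronic energy, above the minimum at the reactant end of the path.

How far has the forming bond C9-N1 come at the transition state? At the transition state the forming bond stands at 37% of its change in bond order; under 40% counts as early and over 60% as late, so it is early; the per cent of the stretch measures something else, the place on the way. The path runs in one stage.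

At which place on the stretch is C9-N1 half changed? C9-N1 is half changed at 49% of the stretch of the path in which the bonds change.

How long is C9-N1 beyond the transition state? 74% of the way along the stretch of the path in which the bonds change, the electronic energy at B3LYP-D3(BJ)/def2-SVP in the gas phase lies 14.9 kcal/mol above the minimum at the reactant end of the path; C9-N1 measures 1.85 Å (bond order 0.78). From the point at 74% of that stretch the energy has 23.4 kcal/mol yet to fall to the minimum at the product end of the path. The step carries a -8.5 kcal/mol reaction energy at B3LYP-D3(BJ)/def2-SVP in the gas phase, in electronic energy, between the minima at the two ends of the path. On the same geometries the more reliable ωB97M-V/def2-TZVP gives this step a reaction energy of -16.1 kcal/mol.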